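Start with what you can read off the drawing: `F[C:6](=[CH2:1])[CH2:7][CH2:9][C:4](Cl)=[CH2:5]>>F[C:6]([CH2:1][CH2:5][C:4](Cl)=[CH2:9])=[CH2:7]`. A fluorine sits on C6 and a chlorine on C4, and each of these two carbons also carries a double bond to a methylene end, C1 and C5. Between the halogen-bearing carbons run the two methylene groups C7 and C9. What has to happen? C1-C5 forms and C7-C9 breaks, while C6-C7 and C9-C4 each rise to a double bond and C1-C6 and C4-C5 each drop to a single bond. At the transition state the reacting atoms form a ring of six atoms, a chair.

The step drawn here, read from left to right, is a Cope rearrangement.

The molecules on the two sides of this step are the same, though atoms have changed places: the step is degenerate.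

What would you expect from the structures alone? The forecaster reasoned that both sides were one compound, so that the reaction energy should vanish. For the barrier, the forecaster judged the case against the unsubstituted parent. It thought C4 and C6 would carry partial radical character at the saddle point. It reasoned that chlorine should stabilise such a centre modestly, and that fluorine should do so only weakly. The barrier should then lie a little below the parent value.

How high is the climb? Settle the terms first: energies are given in electronic energy at ωB97M-V/def2-TZVP//B3LYP-D3(BJ)/def2-SVP in the gas phase and a barrier is counted from the reactant at its lowest located minimum, unless something else is named. The calculation gives a 37.3 kcal/mol barrier at ωB97M-V/def2-TZVP//B3LYP-D3(BJ)/def2-SVP in the gas phase, in electronic energy, above the reactant at its lowest located minimum. The blind forecast of 32.0 kcal/mol for the barrier in electronic energy above the reactant at its lowest located minimum at ωB97M-V/def2-TZVP//B3LYP-D3(BJ)/def2-SVP in the gas phase came out 5.3 kcal/mol too low.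

Is that the one number for this saddle point? Walk through the kinds of energy and you will see. With zero-point energy you have a 36.7 kcal/mol barrier at ωB97M-V/def2-TZVP//B3LYP-D3(BJ)/def2-SVP in the gas phase, in electronic energy with zero-point energy, above the reactant at its lowest located minimum. The enthalpy of activation is the enthalpy of the saddle point minus that of the reactant. Enthalpy gives you a 36.1 kcal/mol barrier at ωB97M-V/def2-TZVP//B3LYP-D3(BJ)/def2-SVP in the gas phase, in enthalpy, above the reactant at its lowest located minimum. Free energy comes to a 38.3 kcal/mol barrier at ωB97M-V/def2-TZVP//B3LYP-D3(BJ)/def2-SVP in the gas phase, in free energy (harmonic, 1 atm), above the reactant at its lowest located minimum. Treat the low modes separately and you reach a 37.5 kcal/mol barrier at ωB97M-V/def2-TZVP//B3LYP-D3(BJ)/def2-SVP in the gas phase, in free energy (low modes after Grimme, 1 atm), above the reactant at its lowest located minimum. And the standard state? The other choice brings a 38.3 kcal/mol barrier at ωB97M-V/def2-TZVP//B3LYP-D3(BJ)/def2-SVP in the gas phase, in free energy (harmonic, 1 M), above the reactant at its lowest located minimum and a 37.5 kcal/mol barrier at ωB97M-V/def2-TZVP//B3LYP-D3(BJ)/def2-SVP in the gas phase, in free energy (low modes after Grimme, 1 M), above the reactant at its lowest located minimum.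

Now hold the structures still and change the method. Keeping the structures of the saddle point and of the minima on both sides as B3LYP-D3(BJ)/def2-SVP gave them, the barrier in electronic energy above the reactant at its lowest located minimum in the gas phase is 32.7 kcal/mol at B3LYP-D3(BJ)/def2-SVP, 31.4 kcal/mol at PBE0-D3(BJ)/def2-SVP, 36.4 kcal/mol at ωB97X-D/def2-TZVP and 37.3 kcal/mol at ωB97M-V/def2-TZVP. Take two of those steps one at a time. Set against B3LYP-D3(BJ)/def2-SVP, PBE0-D3(BJ)/def2-SVP//B3LYP-D3(BJ)/def2-SVP lowers the barrier, counted from the reactant at its lowest located minimum, by 1.3 kcal/mol; both barriers are in electronic energy in the gas phase. Set against B3LYP-D3(BJ)/def2-SVP, ωB97X-D/def2-TZVP//B3LYP-D3(BJ)/def2-SVP raises the barrier, counted from the reactant at its lowest located minimum, by 3.7 kcal/mol; both barriers are in electronic energy in the gas phase.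

Does the medium move the barrier? You have two solvents to look at. The barrier, counted from the reactant at its lowest located minimum, moves by 0.3 kcal/mol on the way from the gas phase into a conductor-like polarizable continuum model of acetonitrile, at B3LYP-D3(BJ)/def2-SVP, in electronic energy: the two values count as about the same, and the barrier, counted from the reactant at its lowest located minimum, falls by 1.4 kcal/mol on the way from the gas phase into the SMD (solvation model based on density) continuum model of acetonitrile, at B3LYP-D3(BJ)/def2-SVP, in electronic energy. The barrier, counted from the reactant at its lowest located minimum, moves by 0.2 kcal/mol on the way from the gas phase into a conductor-like polarizable continuum model of toluene, at B3LYP-D3(BJ)/def2-SVP, in electronic energy: the two values count as about the same, and the barrier, counted from the reactant at its lowest located minimum, falls by 1.2 kcal/mol on the way from the gas phase into the SMD (solvation model based on density) continuum model of toluene, at B3LYP-D3(BJ)/def2-SVP, in electronic energy.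

Where does the step lead? The path ends at a 0.0 kcal/mol reaction energy at ωB97M-V/def2-TZVP//B3LYP-D3(BJ)/def2-SVP in the gas phase, in electronic energy, between the minima at the two ends of the path. Its geometry level shows a 0.0 kcal/mol reaction energy at B3LYP-D3(BJ)/def2-SVP in the gas phase, in electronic energy, between the minima at the two ends of the path. You also have a 0.0 kcal/mol reaction energy at ωB97M-V/def2-TZVP//B3LYP-D3(BJ)/def2-SVP in the gas phase, in electronic energy, between the reactant and the product, each at its lowest located minimum. The blind forecast of 0.0 kcal/mol for the reaction energy in electronic energy between the reactant and the product, each at its lowest located minimum at ωB97M-V/def2-TZVP//B3LYP-D3(BJ)/def2-SVP in the gas phase came out exactly right, which counts as a hit.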